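`COC(=O)C[C:9]#[C:3][CH2:7][O:5][C:4](C)=[CH2:8]>>COC(=O)C[C:9]([CH2:8][C:4](C)=[O:5])=[C:3]=[CH2:7]`

`C[Si](C)(C)C[C:9]#[C:3][CH2:7][O:5][C:4](C)=[CH2:8]>>C[Si](C)(C)C[C:9]([CH2:8][C:4](C)=[O:5])=[C:3]=[CH2:7]`

The two reactions drawn here belong to one class: read from left to right, each is a propargyl Claisen-type [3,3]-sigmatropic rearrangement to an allene.

The single change between the two structures is the group on C9: a (methoxycarbonyl)methyl group in the (methoxycarbonyl)methyl member and a (trimethylsilyl)methyl group in the (trimethylsilyl)methyl member. C9 is itself a reacting atom, and it gains a bond in the rearrangement. The changed group therefore sits directly on the reacting framework, and the rest of the two molecules is identical. Each reactant is a propargyl ether. O5 joins the propargylic methylene C7 to C4, and C4 carries a methyl group and a double bond to the terminal methylene C8. On the other side, C7 is bonded to C3, which is triple-bonded to C9. In both reactions, C8-C9 forms and O5-C7 breaks, and the reacting atoms form a ring of six atoms at the transition state. C4-O5 rises to a double bond, C8-C4 drops to a single bond, C7-C3 rises to a double bond, and C3-C9 drops to a double bond. Each product is an allene with C7 as its terminal methylene, C3 as its central carbon and C9 as its substituted end. C9 keeps its group and now also bears C8, which leads to the methyl ketone carbon C4.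

The barriers are given at B3LYP-D3(BJ)/def2-SVP, in the gas phase, all of them; a gap is called only where it is larger than 1.0 kcal/mol; both members' barriers are counted from the reactant at its lowest located minimum; both kinds of energy rest on the geometries computed at B3LYP-D3(BJ)/def2-SVP, and the harmonic frequencies are computed there too; the free energies are for 298.15 K, each molecule taken as an ideal gas at 1 atm.

In electronic energy the barrier is 25.3 kcal/mol for the (methoxycarbonyl)methyl member and 27.8 kcal/mol for the (trimethylsilyl)methyl member, a gap of 2.5 kcal/mol with the (methoxycarbonyl)methyl member as the lower.

In free energy, the (methoxycarbonyl)methyl member has a barrier of 25.6 kcal/mol and the (trimethylsilyl)methyl member one of 27.5 kcal/mol; between the two lies a gap of 1.9 kcal/mol, the (methoxycarbonyl)methyl member being the lower.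

The change from electronic energy to free energy moves the (methoxycarbonyl)methyl member's barrier by +0.3 kcal/mol and the (trimethylsilyl)methyl member's by -0.3 kcal/mol; the gap between the two, counted as the (trimethylsilyl)methyl member's barrier less the (methoxycarbonyl)methyl member's, changes from +2.5 kcal/mol to +1.9 kcal/mol, by 0.6 kcal/mol.

With 100 pairs of 73 reactions of this class counted, the same change of the kind of energy moves a barrier by 0.9 kcal/mol in the median and a pair's gap by 0.6 kcal/mol, sizes without sign; eight of ten gaps move by 0.9 kcal/mol or less; 77 of the pairs have a gap that is called in electronic energy: in free energy the order is kept in 69 of these, turned round in none and too close to call in 8; the class's count takes in this pair too.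

Where a further pair of the class comes in, take the gap in electronic energy as the estimate of the gap in free energy, usually to within 0.9 kcal/mol; a single barrier moves further, though by less than twice as much: 0.9 kcal/mol in the median against 0.6 kcal/mol; these numbers leave aside how near the harmonic treatment comes to the truth.

Here the gap moves by 0.6 kcal/mol, which is within the allowance of 0.9 kcal/mol; the (methoxycarbonyl)methyl member has the lower barrier in electronic energy and in free energy alike: the order holds.

How often such an estimate holds was counted on some computed cases of the class; for further cases it may hold less often.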